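The step as drawn is `C[C:8](C)([C:6]#[CH:4])[O:2][S@@:9](=O)c1cccc([N+](=O)[O-])c1>>C[C:8](C)=[C:6]=[CH:4][S:9](=O)(c1cccc([N+](=O)[O-])c1)=[O:2]`. Before anything moves, I look at what sits on the reacting atoms. On the left, C8 carries two methyl groups and is bonded to O2 and to C6. C6 and C4 are the two carbons of a triple bond, and C4 is the chain end with its one hydrogen. O2 leads on to the sulfur S9, which also carries a second oxygen and an aromatic ring with a nitro group on it. On the right, that sulfur is bonded to C4 and to two oxygens, and C8, with its two methyl groups, is doubly bonded to C6.

Reading across, C4-S9 forms and C8-O2 breaks. C6-C8 rises to a double bond, and so does O2-S9, while C4-C6 drops from a triple to a double bond. As drawn, from left to right, this step is a [2,3] rearrangement of a propargyl sulfinate to an allenyl sulfone.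

The saddle point and the minima on both sides were optimised at B3LYP-D3(BJ)/def2-SVP, and at that saddle point the reacting atoms form a ring of five atoms. Five other levels enter as single points on those same geometries. How high is the climb to that saddle point? How far does the figure differ from one level to the next? And where does the product land against the reactant at each level?

Unless something else is named, an energy here is an electronic energy at B3LYP-D3(BJ)/def2-SVP in the gas phase and a barrier is counted from the reactant at its lowest located minimum. I start with the shifts. First on my list, going from B3LYP-D3(BJ)/def2-SVP to M06-2X/6-31G(d)//B3LYP-D3(BJ)/def2-SVP, in electronic energy in the gas phase, raises the barrier, counted from the reactant at its lowest located minimum, by 6.4 kcal/mol. With the same functional and another basis set, going from B3LYP-D3(BJ)/def2-SVP to M06-2X/6-311+G(d,p)//B3LYP-D3(BJ)/def2-SVP, in electronic energy in the gas phase, raises the barrier, counted from the reactant at its lowest located minimum, by 6.5 kcal/mol. With a third basis set, going from B3LYP-D3(BJ)/def2-SVP to M06-2X/def2-TZVP//B3LYP-D3(BJ)/def2-SVP, in electronic energy in the gas phase, raises the barrier, counted from the reactant at its lowest located minimum, by 2.5 kcal/mol. Turning to a different functional, going from B3LYP-D3(BJ)/def2-SVP to ωB97X-D/def2-TZVP//B3LYP-D3(BJ)/def2-SVP, in electronic energy in the gas phase, moves the barrier, counted from the reactant at its lowest located minimum, by 0.6 kcal/mol: the two values count as about the same. For the last of the five, going from B3LYP-D3(BJ)/def2-SVP to ωB97M-V/def2-TZVP//B3LYP-D3(BJ)/def2-SVP, in electronic energy in the gas phase, moves the barrier, counted from the reactant at its lowest located minimum, by 0.9 kcal/mol: the two values count as about the same.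

Now the barriers themselves. The level of the geometry has a barrier of 29.6 kcal/mol above the reactant at its lowest located minimum, in electronic energy at B3LYP-D3(BJ)/def2-SVP in the gas phase. The first single point has a barrier of 36.0 kcal/mol above the reactant at its lowest located minimum, in electronic energy at M06-2X/6-31G(d)//B3LYP-D3(BJ)/def2-SVP in the gas phase. The second has a barrier of 36.1 kcal/mol above the reactant at its lowest located minimum, in electronic energy at M06-2X/6-311+G(d,p)//B3LYP-D3(BJ)/def2-SVP in the gas phase. The third has a barrier of 32.1 kcal/mol above the reactant at its lowest located minimum, in electronic energy at M06-2X/def2-TZVP//B3LYP-D3(BJ)/def2-SVP in the gas phase. The fourth has a barrier of 29.0 kcal/mol above the reactant at its lowest located minimum, in electronic energy at ωB97X-D/def2-TZVP//B3LYP-D3(BJ)/def2-SVP in the gas phase. The fifth has a barrier of 30.5 kcal/mol above the reactant at its lowest located minimum, in electronic energy at ωB97M-V/def2-TZVP//B3LYP-D3(BJ)/def2-SVP in the gas phase.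

That leaves the product end of the path. The level of the geometry has a -2.5 kcal/mol reaction energy between the reactant and the product, each at its lowest located minimum, in electronic energy at B3LYP-D3(BJ)/def2-SVP in the gas phase. In the same order of single points, the first has a -2.0 kcal/mol reaction energy between the reactant and the product, each at its lowest located minimum, in electronic energy at M06-2X/6-31G(d)//B3LYP-D3(BJ)/def2-SVP in the gas phase. The second has a 0.9 kcal/mol reaction energy between the reactant and the product, each at its lowest located minimum, in electronic energy at M06-2X/6-311+G(d,p)//B3LYP-D3(BJ)/def2-SVP in the gas phase. The third has a -10.4 kcal/mol reaction energy between the reactant and the product, each at its lowest located minimum, in electronic energy at M06-2X/def2-TZVP//B3LYP-D3(BJ)/def2-SVP in the gas phase. The fourth has a -17.5 kcal/mol reaction energy between the reactant and the product, each at its lowest located minimum, in electronic energy at ωB97X-D/def2-TZVP//B3LYP-D3(BJ)/def2-SVP in the gas phase. The fifth has a -12.9 kcal/mol reaction energy between the reactant and the product, each at its lowest located minimum, in electronic energy at ωB97M-V/def2-TZVP//B3LYP-D3(BJ)/def2-SVP in the gas phase.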